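The structures in `N#C[c:3]1[cH:5][cH:8]o[cH:2]1.C=C[CH:6]=[O:4]>>C=C[C@@H:6]1[C@@H:8]2O[C@@H:2]([C:3](C#N)=[CH:5]2)[O:4]1` place a cyano group on C3, the ring carbon directly bonded to the reacting atom C2 of the furan `N#C[c:3]1[cH:5][cH:8]o[cH:2]1`. As drawn, from left to right, this step is a hetero-Diels-Alder reaction of a diene with a heterodienophile. The diene is that furan. Its two termini, C2 and C8, each carry one hydrogen and each are bonded to the ring oxygen, which bears no label. Between them lie C3, with the cyano group, and C5, with a hydrogen. The heterodienophile is acrolein, `C=C[CH:6]=[O:4]`, and its reacting pair is the carbonyl group, C6 and O4, and not the terminal carbon-carbon double bond. C6 carries a hydrogen and a vinyl group, and O4 carries no further group. Two bonds form. C8-C6 joins the diene terminus bonded to C5 to the carbonyl carbon, and C2-O4 joins the terminus bonded to C3 to the carbonyl oxygen. C6-O4 drops to a single bond. In the furan ring, C8-C5 and C3-C2 each drop to a single bond, and C5-C3 rises to a double bond. The vinyl group on C6 and the cyano group on C3 stay as drawn on both sides. At the saddle point the reacting atoms form a ring of six atoms, and the transition state is exo. The product `C=C[C@H:6]1[O:4][C@H:2]2O[C@@H:8]1[CH:5]=[C:3]2C#N` holds a new ring through C8, C6, O4, C2, C3 and C5, spanned between C2 and C8 by the old ring oxygen; C6 now bears the vinyl group, a hydrogen and O4. Counted from the separated molecules: electronic energies, gas phase, geometries from B3LYP-D3(BJ)/def2-SVP throughout. Between M06-2X/def2-TZVP and ωB97M-V/def2-TZVP this step's barrier moves by 0.0 kcal/mol: from 28.3 kcal/mol to 28.3 kcal/mol. That move has a median of -0.2 kcal/mol in its class (638 steps computed alike) and runs from -1.2 kcal/mol to +0.8 kcal/mol in eight of ten: this step lies inside that span. Between M06-2X/def2-TZVP and ωB97M-V/def2-TZVP the class's median move is small, -0.2 kcal/mol: on a next step of this class computed alike it is the allowance that counts: 1.0 kcal/mol around the barrier at M06-2X/def2-TZVP with the median added, as in eight of ten or more of these steps. On this step itself 28.3 kcal/mol with the median added gives 28.1 kcal/mol, 0.2 kcal/mol from the 28.3 kcal/mol at ωB97M-V/def2-TZVP: within that allowance.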